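Which bonds change in the step `C[CH:3]=[CH2:6].C[CH:1](CN)[CH3:5]>>C[CH2:3][CH3:6].C[C:1](CN)=[CH2:5]`, and what barrier does it have? In this step two carbon-hydrogen bonds form, two carbon-hydrogen bonds break, a carbon-carbon single bond becomes a double bond and a carbon-carbon double bond becomes a single bond; the steps of its class, steps that start from two molecules, taken from a public data set and computed anew, all share this pattern of bonds between the same elements. For the class it counts which bonds change and which of them share an atom, nothing else in the molecules; no member has more than 10 non-hydrogen atoms.

C3-H1 and C6-H5 have to be made, C1-H1 and C5-H5 have to be broken. The molecule that gives up both hydrogens is isobutylamine. Its C1 is the branching carbon: it bears H1, the aminomethyl group and two methyl groups, one of which is C5 with H5 among its three hydrogens. The molecule that takes them up is propene. C3 is its inner alkene carbon, with one hydrogen and a methyl group, and C6 is its methylene end. The two hydrogens leave adjacent carbons, C1 and C5, and end up on adjacent carbons, C3 and C6. At the saddle point the reacting atoms C1, H1, C3, C6, H5 and C5 form a ring of six atoms. C3-C6 drops to a single bond and C1-C5 rises to a double bond. Propane is the one product, with H1 new on C3 and H5 new on C6; the other is an unsaturated amine whose C5 is now a methylene end and whose C1 bears no hydrogen.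

One level throughout, B3LYP-D3(BJ)/def2-SVP, gas phase, geometries and harmonic frequencies included; in this class two molecules meet at the saddle point; each barrier is taken from the separated molecules. Vibrations keep half a quantum each even at absolute zero: the zero-point energy; its change on the way to the saddle point goes into the barrier. A correction of -3.7 kcal/mol leads from this step's barrier of 42.0 kcal/mol in electronic energy to 38.3 kcal/mol with zero-point energy. 74 steps of the class are counted: their median correction is -3.3 kcal/mol, and four of five run from -4.0 kcal/mol to -2.7 kcal/mol; this step's correction lies inside that range. The rule to carry over: electronic barrier less 3.3 kcal/mol gives the barrier with zero-point energy, within 0.7 kcal/mol for at least four in five counted steps. Applied here the rule yields 38.7 kcal/mol, the calculation 38.3 kcal/mol; that leaves 0.4 kcal/mol, which is inside the margin. This step's electronic barrier is better taken from ωB97M-V/def2-TZVP, which on the same geometries gives 51.1 kcal/mol.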